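Which of the four paths that join `C=C(C=O)CC` and `C1=COCC1` into a fused bicyclic product has the smallest barrier, and what distinguishes their transition states?

In `CC[C:3](=[CH2:1])[CH:8]=[O:9]` the ethyl group stands on C3, and C3 is bonded to the methylene end C1 and to the aldehyde carbon C8, which bears O9. In `C1C[CH:7]=[CH:4]O1`, a ring of five atoms, the ring oxygen is bonded to C4, while C7 is bonded to a ring methylene group. Two bonds form on every path. Paths 1 and 2 join C1 to C7 and O9 to C4, and they give `CC[C:3]1=[CH:8][O:9][C@H:4]2OCC[C@H:7]2[CH2:1]1` and `CC[C:3]1=[CH:8][O:9][C@@H:4]2OCC[C@@H:7]2[CH2:1]1`, in which C4 carries two oxygens. These products are mirror images, and each of these paths gives both enantiomers. Paths 3 and 4 join C1 to C4 and O9 to C7, and both give `CC[C:3]1=[CH:8][O:9][C@@H:7]2CCO[C@@H:4]2[CH2:1]1`. On all four, C3-C8 rises to a double bond, while C1-C3, C8-O9 and C4-C7 each drop to a single bond. Within each pairing the two paths differ by name: paths 1 and 3 are endo, paths 2 and 4 exo.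

The forecaster reasoned that the ring oxygen would push electron density onto C7 and that C1 would be the most electrophilic carbon. The forecaster expected that paths 1 and 2 would satisfy this matching, with C1 going to C7 and O9 to C4. The forecaster reasoned that the positive character developing at C4 would be supported by the ring oxygen on those paths. On paths 3 and 4 the charge should build up where the ring oxygen could not stabilise it, and these paths should lie clearly higher. Between endo and exo, the endo path should lie lower in both pairs, and that margin should stay smaller than the penalty of the opposite pairing.

What follows is electronic energy at ωB97M-V/def2-TZVP on geometries from B3LYP-D3(BJ)/def2-SVP in the gas phase wherever nothing else is named, with each barrier counted from the separated molecules. Now the four barriers from the calculation. The blind forecast that the barriers would rise in the order path 1, path 2, path 3 and path 4 holds as far as the calculation tells them apart: in rising order of the barrier in electronic energy above the separated molecules at ωB97M-V/def2-TZVP//B3LYP-D3(BJ)/def2-SVP in the gas phase: path 1, 21.2 kcal/mol; path 2, 22.5 kcal/mol; path 4, 28.4 kcal/mol, and path 3, 28.9 kcal/mol, about the same.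

Next come the transition states, where the reacting atoms form a ring of six atoms on every path. Bond orders are Wiberg bond orders in the IAO basis, at B3LYP-D3(BJ)/def2-SVP. Path 2, exo, shows C1-C7 at 2.04 Å and O9-C4 at 2.34 Å at the transition state of path 2. There, C1-C7 stands at 47% of its change in bond order, while O9-C4 stands at 20% of its change in bond order. At the transition state of path 2, O9-C4 is less advanced than C1-C7.

Path 1 forms the same two bonds under the name endo, and its optimised structure has C1-C7 at 1.99 Å and O9-C4 at 2.39 Å at the transition state of path 1. In bond order, C1-C7 stands at 50% of its change in bond order, and O9-C4 stands at 19% of its change in bond order. C1-C7 is further along than O9-C4 at the transition state of path 1.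

The opposite pairing begins with path 4, exo, which shows C1-C4 at 2.06 Å and O9-C7 at 2.13 Å at the transition state of path 4. For its bond orders, C1-C4 stands at 46% of its change in bond order, and O9-C7 stands at 33% of its change in bond order.

Path 3, endo, has C1-C4 at 2.03 Å and O9-C7 at 2.18 Å at the transition state of path 3. Here C1-C4 stands at 46% of its change in bond order, and O9-C7 stands at 30% of its change in bond order. At the transition state of path 3, O9-C7 is less advanced than C1-C4. For the position of the saddle point on the way to product, the transition state is early in all four paths.

Now the verdict between the two paths that share C1-C7 and O9-C4. Path 1 is favoured over path 2, of the paths computed: the barrier in electronic energy above the separated molecules at ωB97M-V/def2-TZVP//B3LYP-D3(BJ)/def2-SVP in the gas phase of path 1 lies 1.3 kcal/mol below that of path 2. Across the pairings, the barrier in electronic energy above the separated molecules at ωB97M-V/def2-TZVP//B3LYP-D3(BJ)/def2-SVP in the gas phase of path 4 lies 7.2 kcal/mol above that of path 1. Set against path 3, the barrier in electronic energy above the separated molecules at ωB97M-V/def2-TZVP//B3LYP-D3(BJ)/def2-SVP in the gas phase of path 1 lies 7.7 kcal/mol below that of path 3.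

The barriers can be read once more at the level of the geometries. There the calculation gives a barrier on path 2 of 14.7 kcal/mol in electronic energy above the separated molecules at B3LYP-D3(BJ)/def2-SVP in the gas phase, beside a barrier on path 1 of 13.8 kcal/mol in electronic energy above the separated molecules at B3LYP-D3(BJ)/def2-SVP in the gas phase. For the opposite pairing it has a barrier on path 4 of 20.9 kcal/mol in electronic energy above the separated molecules at B3LYP-D3(BJ)/def2-SVP in the gas phase, beside a barrier on path 3 of 21.2 kcal/mol in electronic energy above the separated molecules at B3LYP-D3(BJ)/def2-SVP in the gas phase.

The two sides of each reaction, taken as relaxed molecules, remain. In rising order of the reaction energy in electronic energy between the separate, relaxed molecules of the two sides at ωB97M-V/def2-TZVP//B3LYP-D3(BJ)/def2-SVP in the gas phase: path 1, -32.8 kcal/mol, and path 2, -32.8 kcal/mol, about the same; path 3, -28.5 kcal/mol, and path 4, -28.5 kcal/mol, about the same.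

Does the reaction energy go along with the barrier here?

Among the four paths, in every pair that differs in both, the lower barrier in electronic energy above the separated molecules at ωB97M-V/def2-TZVP//B3LYP-D3(BJ)/def2-SVP in the gas phase goes with the lower reaction energy between the separate, relaxed molecules of the two sides; in one further pair the barrier differs though the reaction energy does not.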